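The forecaster pictured a single cyclic event on seeing the two structures. It reasoned that the formyl hydrogen would travel to the central carbon of the cumulene with its electron pair. It thought that the formyl carbon would meanwhile be attacked by the negatively charged carbon on the far side of the nitrogen. In the forecaster's view the two motions should help each other along. The forecaster argued that one starting material is a charge-separated, high-energy species and that the product is a neutral enamine carrying an amide group. From this it inferred that a great deal of energy should be released. The forecaster concluded that the saddle point would therefore come early, with the new carbon-carbon contact expected to be still long. The hydrogen was expected to be only partly handed over. The forecaster assumed that the charged partner would need little reorganisation, and it guessed a barrier to suit.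

Now to what is on the page. The whole step reads `N[CH:6]=O.C=[C:8]=[NH+:5][C-:9]=C>>C=[CH:8][NH:5][C:9](=C)[C:6](N)=O`, and partner A is `C=[C:8]=[NH+:5][C-:9]=C`, which bears N5, C8 and C9, and partner B is `N[CH:6]=O`, which bears H6 and C6. As drawn, C6-C9 forms, C8-H6 forms and C6-H6 breaks, giving `C=[CH:8][NH:5][C:9](=C)[C:6](N)=O`. The nitrogen N5 sits between C8 and C9, and it keeps its own hydrogen throughout.

What does the saddle point look like? The optimised structure has C6-C9 measuring 2.33 Å at the transition state, against C6-C9 measuring 1.52 Å at the product end of the path. On that carbon-carbon distance, the blind forecast of 2.30 Å for C6-C9 at the transition state was 0.03 Å too short, which counts as a hit. The hydrogen comes next. It starts with C6-H6 measuring 1.12 Å at the reactant end of the path, and at the saddle point the geometry shows C6-H6 measuring 1.20 Å at the transition state. On the receiving side the structure has C8-H6 measuring 1.72 Å. The forecast of 1.50 Å for C8-H6 was 0.22 Å too short.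

Lengths are one way to follow a bond, and bond orders are another. A word on definitions is needed here: charges are IAO charges and bond orders are Wiberg bond orders in the IAO basis, at B3LYP-D3(BJ)/def2-SVP. Counted this way, C6-C9 has covered 19% of the way to its product bond order at the transition state, and C8-H6 has covered 22% of the way to its product bond order. For the bond that has to go, C6-H6 has covered 23% of the way to its product bond order. The calculation also finds that at the transition state, C6-C9, C8-H6 and C6-H6 are about equally far along, with a synchronicity of 0.95 at the transition state. As to the course of events, along the path the bonds change in one stage.

How high is the climb, and what does it cost each molecule to get into shape? For the energies a convention has to be fixed: energies are given in electronic energy at ωB97M-V/def2-TZVP//B3LYP-D3(BJ)/def2-SVP in the gas phase, unless something else is named, and a barrier is counted from the complex of the two partners. Splitting the saddle point into its two bent fragments tells where the effort goes: the 15.9 kcal/mol of electronic energy to distort partner A, the 5.2 kcal/mol of electronic energy to distort partner B and the electronic interaction energy of -16.6 kcal/mol between them add up to the barrier of 4.5 kcal/mol in electronic energy above the separated molecules at B3LYP-D3(BJ)/def2-SVP in the gas phase. At this level, the charge-separated partner A needs more reorganisation than the forecaster assumed. The energy change over the whole step comes out as a reaction energy of -90.5 kcal/mol in electronic energy between the minima at the two ends of the path at ωB97M-V/def2-TZVP//B3LYP-D3(BJ)/def2-SVP in the gas phase. Concerning where the saddle point lies along the way, the blind forecast that the transition state would be early holds: the saddle point is early. That leaves the barrier itself, for which the computed value is a 17.1 kcal/mol barrier in electronic energy above the complex of the two partners at ωB97M-V/def2-TZVP//B3LYP-D3(BJ)/def2-SVP in the gas phase. Set against this number, the blind forecast of 17.0 kcal/mol for the barrier in electronic energy above the complex of the two partners at ωB97M-V/def2-TZVP//B3LYP-D3(BJ)/def2-SVP in the gas phase was 0.1 kcal/mol too low, which counts as a hit.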